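Five atoms make up the ring at the saddle point of the reaction `Fc1ccc([C:8]#[N+:4][O-:3])cc1.C/[CH:2]=[CH:5]/Cl>>C[C@@H:2]1[C:8](c2ccc(F)cc2)=[N:4][O:3][C@H:5]1Cl`: C8, N4 and O3 from one partner, C2 and C5 from the other. One partner, `[O-:3][N+:4]#[C:8]c1ccc(F)cc1`, is a nitrile oxide. Its C8 carries a fluorophenyl ring with the fluorine para to C8, a triple bond joins C8 to N4, and a single bond joins N4 to O3; the drawing puts a formal plus charge on N4 and a formal minus charge on O3. The other partner, `C/[CH:2]=[CH:5]/Cl`, is an alkene with a double bond between C2 and C5. C2 bears a methyl group and C5 bears a chlorine, and the two substituents stand on opposite sides of the double bond as drawn. The chain C8, N4, O3 has two ends, and the alkene has two carbons. The drawn product shows which end meets which carbon: C8-C2 forms at the methyl-bearing carbon, and O3-C5 forms at the chlorine-bearing carbon. No bond breaks in the drawing. C8 now holds a new bond to carbon, so C8-N4 drops to a double bond. Each alkene carbon holds a new bond as well, so C2-C5 drops to a single bond. O3-N4 stands as a single bond in both drawings. The product `C[C@@H:2]1[C:8](c2ccc(F)cc2)=[N:4][O:3][C@H:5]1Cl` is an isoxazoline with no formal charge at N4 or O3. C8 keeps the fluorophenyl ring, C2 keeps the methyl group, and C5 keeps the chlorine and is bonded to the ring oxygen O3. C2 and C5 are stereocentres in the drawn product. How high is the barrier of this step?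

No structure was relaxed in a solvent: each number there rests on single points at the gas-phase geometries and is set against the gas phase; energies are electronic, at B3LYP-D3(BJ)/def2-SVP, the barrier counted from the complex of the two partners; 0.5 kcal/mol or less counts as about the same. The calculation finds for this step a barrier of 19.4 kcal/mol in the gas phase. The conductor-like model lowers the barrier by 0.7 kcal/mol in acetonitrile and lowers it by 0.3 kcal/mol in toluene: the second counts as about the same as in the gas phase. SMD lowers the barrier by 0.8 kcal/mol in acetonitrile and raises it by 0.2 kcal/mol in toluene: the second counts as about the same as in the gas phase. The conductor-like model and SMD lie within 0.5 kcal/mol of each other in the barrier, for each solvent. The charges are IAO charges. The labelled atoms are C8, N4 and O3 of the nitrile oxide and C2 and C5 of the alkene: C8-C2 forms, O3-C5 forms, C8-N4 drops to a double bond and C2-C5 drops to a single bond. The labelled atoms bear 0.16 e less charge, whatever its sign, at the transition state than at the reactant end of the path. In every 100 steps computed alike whose labelled atoms bear over 0.10 e less charge, signs aside, at the transition state, acetonitrile in the conductor-like model lowers the barrier in 31, raises it in 33 and leaves it about the same in 36: this step belongs to the 31 with the lower barrier; in SMD acetonitrile lowers this step's barrier.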